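`C[SiH:3](C)[C@H:2]1[CH:4]=[CH:8][CH:9]=[C:7]1c1cccc(Cl)c1`

A: A dimethylsilyl group sits on C2, and a chlorophenyl group sits on C7, the ring neighbour of C2. C4, the other neighbour of C2, carries only hydrogen. The ring has five carbons. The reaction as drawn is `C[SiH:3](C)[C@H:2]1[CH:4]=[CH:8][CH:9]=[C:7]1c1cccc(Cl)c1>>C[SiH:3](C)[C@@H:4]1[CH:2]=[C:7](c2cccc(Cl)c2)[CH:9]=[CH:8]1`.

B: What changes?

A: The Si3-C2 bond breaks and the Si3-C4 bond forms. C2-C7 rises to a double bond, and so does C8-C9. C4-C8 drops to a single bond, and so does C9-C7.

B: How would you name that?

A: As drawn, from left to right, this step is a [1,5]-sigmatropic shift of a silyl group around a cyclopentadiene ring.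

B: What should it cost?

A: The forecaster reasoned that large polarizable silicon with a long soft bond to carbon should migrate easily. The forecaster thought the aryl group would do little to the barrier because C7 was no migration terminus.

B: And the two ends of the step?

A: The forecaster reasoned that silyl and aryl groups on adjacent carbons would press on each other in the reactant. It expected that contact to vanish in the product, with the aryl group keeping its conjugation on an internal diene carbon. The forecaster concluded that the isomerization should release energy.

B: What is our yardstick for the numbers?

A: What follows is electronic energy at ωB97M-V/def2-TZVP on geometries from B3LYP-D3(BJ)/def2-SVP in the gas phase wherever nothing else is named, with each barrier counted from the reactant at its lowest located minimum.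

B: How high is the barrier, then?

A: The calculation gives a 13.1 kcal/mol barrier in electronic energy above the reactant at its lowest located minimum at ωB97M-V/def2-TZVP//B3LYP-D3(BJ)/def2-SVP in the gas phase. The blind forecast of 16.0 kcal/mol for the barrier in electronic energy above the reactant at its lowest located minimum at ωB97M-V/def2-TZVP//B3LYP-D3(BJ)/def2-SVP in the gas phase was 2.9 kcal/mol too high.

B: That is bare electronic energy. What comes next?

A: First comes a 12.7 kcal/mol barrier in electronic energy with zero-point energy above the reactant at its lowest located minimum at ωB97M-V/def2-TZVP//B3LYP-D3(BJ)/def2-SVP in the gas phase. The route with Grimme's low modes gives a 13.1 kcal/mol barrier in free energy (low modes after Grimme, 1 atm) above the reactant at its lowest located minimum at ωB97M-V/def2-TZVP//B3LYP-D3(BJ)/def2-SVP in the gas phase.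

B: And the standard state?

A: The standard state of a dissolved species is the fixed reference concentration at which its free energy is quoted. On that footing the low-mode route gives a 13.1 kcal/mol barrier in free energy (low modes after Grimme, 1 M) above the reactant at its lowest located minimum at ωB97M-V/def2-TZVP//B3LYP-D3(BJ)/def2-SVP in the gas phase.

B: Same geometries, other functionals?

A: The barrier in electronic energy above the reactant at its lowest located minimum in the gas phase, always with the saddle point and the minima on both sides as optimised at B3LYP-D3(BJ)/def2-SVP, comes to 15.1 kcal/mol at B3LYP-D3(BJ)/def2-SVP, 12.0 kcal/mol at PBE0-D3(BJ)/def2-TZVP, 14.9 kcal/mol at ωB97X-D/def2-SVP, 14.4 kcal/mol at ωB97X-D/def2-TZVP and 13.1 kcal/mol at ωB97M-V/def2-TZVP.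

B: What does a solvent do?

A: Going from the gas phase to a conductor-like polarizable continuum model of acetonitrile at B3LYP-D3(BJ)/def2-SVP, in electronic energy, moves the barrier, counted from the reactant at its lowest located minimum, by 0.5 kcal/mol, which counts as about the same.

B: Where does the step lead?

A: The path ends with a 1.0 kcal/mol reaction energy in electronic energy between the minima at the two ends of the path at ωB97M-V/def2-TZVP//B3LYP-D3(BJ)/def2-SVP in the gas phase. The relaxed molecules show a 1.2 kcal/mol reaction energy in electronic energy between the separate, relaxed molecules of the two sides at ωB97M-V/def2-TZVP//B3LYP-D3(BJ)/def2-SVP in the gas phase. The blind forecast of -1.5 kcal/mol for the reaction energy in electronic energy between the separate, relaxed molecules of the two sides at ωB97M-V/def2-TZVP//B3LYP-D3(BJ)/def2-SVP in the gas phase was 2.7 kcal/mol too low.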